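`N[c:2]1[cH:8][c:3]([CH3:1])[cH:5][nH:7]1`

Three atoms make the ring where the bonds change at the saddle point: C1, C3 and C5. I start there. The reactant is `Cc1c[nH]c(N)c1`, with labels `N[c:2]1[cH:8][c:3]([CH3:1])[cH:5][nH:7]1`. C1 is the methyl carbon. It hangs on C3. C5 is the ring carbon next door, between C3 and N7. The product is `N[C+:2]1[CH:8]=[C-:3][C@H:5]([CH3:1])[NH:7]1`. Now the methyl group stands on C5. So the methyl carbon walks from one ring carbon to its neighbour. C1-C3 breaks. C1-C5 forms. In the drawn product C3 carries a formal negative charge and C2, the carbon with the amino group, a formal positive charge. C5 has become a carbon with four single bonds, bearing a hydrogen and the methyl group.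

That is the step. I commit to it and move on to the energies. What does the climb cost? And how does the answer move when the level changes? I need a convention before any value: barriers are counted from the minimum at the reactant end of the path; unless something else is named they are given in electronic energy, in the gas phase, at B3LYP-D3(BJ)/def2-SVP. The saddle point and both minima were optimised at B3LYP-D3(BJ)/def2-SVP; every other level is a single point on those structures.

I begin with the geometry's own level, where the calculation gives an 87.6 kcal/mol barrier in electronic energy above the minimum at the reactant end of the path at B3LYP-D3(BJ)/def2-SVP in the gas phase. For the other end of the path it gives a reaction energy of 53.0 kcal/mol in electronic energy between the minima at the two ends of the path at B3LYP-D3(BJ)/def2-SVP in the gas phase.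

Next, the same functional with the dispersion term taken away. The calculation gives an 88.2 kcal/mol barrier in electronic energy above the minimum at the reactant end of the path at B3LYP/def2-SVP//B3LYP-D3(BJ)/def2-SVP in the gas phase. By the calculation, at B3LYP-D3(BJ)/def2-SVP, in electronic energy, the D3(BJ) dispersion term moves the barrier, counted from the minimum at the reactant end of the path, by 0.5 kcal/mol, which counts as about the same.

Now another functional and another basis set. The calculation gives an 84.8 kcal/mol barrier in electronic energy above the minimum at the reactant end of the path at M06-2X/def2-TZVP//B3LYP-D3(BJ)/def2-SVP in the gas phase. Against the geometry's own level, going from B3LYP-D3(BJ)/def2-SVP to M06-2X/def2-TZVP//B3LYP-D3(BJ)/def2-SVP, in electronic energy in the gas phase, lowers the barrier, counted from the minimum at the reactant end of the path, by 2.8 kcal/mol. The reaction energy comes out there as a reaction energy of 53.1 kcal/mol in electronic energy between the minima at the two ends of the path at M06-2X/def2-TZVP//B3LYP-D3(BJ)/def2-SVP in the gas phase.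

One functional is left. Here the calculation gives an 83.7 kcal/mol barrier in electronic energy above the minimum at the reactant end of the path at ωB97M-V/def2-TZVP//B3LYP-D3(BJ)/def2-SVP in the gas phase. With it comes a reaction energy of 50.3 kcal/mol in electronic energy between the minima at the two ends of the path at ωB97M-V/def2-TZVP//B3LYP-D3(BJ)/def2-SVP in the gas phase. As for the shift, going from B3LYP-D3(BJ)/def2-SVP to ωB97M-V/def2-TZVP//B3LYP-D3(BJ)/def2-SVP, in electronic energy in the gas phase, lowers the barrier, counted from the minimum at the reactant end of the path, by 3.9 kcal/mol.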